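The cyclic ketone `C[C@@H:4]1[C:3](=[O:9])[CH2:6][CH:8]=[C:7]1c1cc(F)cc(F)c1` has a five-membered ring. The carbonyl carbon C3 carries O9 and is bonded to C4 and C6. C4 bears a methyl group and a hydrogen, and C6 is a methylene. C7 is bonded to C4 and bears the difluorophenyl ring. C7 and C8 share the ring's double bond, across the ring from the carbonyl group, and C8 is bonded to C6.

Two bonds break on both paths, C4-C3 and C6-C3, and C3 leaves with O9 as carbon monoxide, `[C-]#[O+]`. C4-C7 rises to a double bond, C8-C6 rises to a double bond, C3-O9 rises to a triple bond, and C7-C8 drops to a single bond. The four remaining ring carbons open into a diene. The bonds are the same on both paths, and the fork lies in the arrangement at the new double bond between C4 and C7. With the methyl group and the aryl ring on the same side, the product is the Z-alkene `C=C/C(=C/C)c1cc(F)cc(F)c1`. With the two on opposite sides, the product is the E-alkene `C=C/C(=C\C)c1cc(F)cc(F)c1`.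

The forecaster reasoned that the only question would be which way the methyl group on C4 would turn as C4-C3 opened. Outward turning should place the methyl group on the same side as the aryl ring and give the Z-alkene. Inward turning should tuck it inside the diene and give the E-alkene. The forecaster argued that the inward methyl group would pass close to C6 and C8 in a ring still partly closed, and that this passage would cost real energy. It reasoned that the outward methyl group would meet only the aryl ring and that this ring could twist out of the plane. It judged that this contact would be the milder penalty. The forecaster expected that the Z-alkene path would have the lower barrier, and it expected that the margin would be moderate.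

Barriers are counted from the reactant at its lowest located minimum; unless something else is named they are given in electronic energy, in the gas phase, at ωB97M-V/def2-TZVP//B3LYP-D3(BJ)/def2-SVP. In the calculation, the blind forecast that the Z-alkene path would have the lower barrier holds: the barrier in electronic energy above the reactant at its lowest located minimum at ωB97M-V/def2-TZVP//B3LYP-D3(BJ)/def2-SVP in the gas phase on the E-alkene path, 59.6 kcal/mol, is higher than that on the Z-alkene path, 55.6 kcal/mol. As to the size of the gap, the blind forecast of 2.5 kcal/mol for the gap by which the Z-alkene path would lie below the other, both barriers taken in electronic energy above the reactant at its lowest located minimum at ωB97M-V/def2-TZVP//B3LYP-D3(BJ)/def2-SVP in the gas phase, came out 1.5 kcal/mol too small, which counts as a hit.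

Computed side by side, the Z-alkene path is favoured over the E-alkene path, of the paths computed, and the barrier in electronic energy above the reactant at its lowest located minimum at ωB97M-V/def2-TZVP//B3LYP-D3(BJ)/def2-SVP in the gas phase of the Z-alkene path lies 4.0 kcal/mol below that of the E-alkene path. For the two product sides, the reaction energy in electronic energy between the separate, relaxed molecules of the two sides at ωB97M-V/def2-TZVP//B3LYP-D3(BJ)/def2-SVP in the gas phase on the E-alkene path, 26.4 kcal/mol, is higher than that on the Z-alkene path, 25.1 kcal/mol.

The transition states come next, and the bonds to follow there are the two that break. The bond orders are of Wiberg's kind, in the IAO basis and the charges are IAO charges, at B3LYP-D3(BJ)/def2-SVP. The transition state is central in both paths. The two paths are about the same in the mean share of their change in bond order that the two breaking bonds have made, the charge on C4, the charge on C6 and the charge on C3, all at the transition state. The two paths differ in synchronicity: the synchronicity at the Z-alkene transition state, 0.98, is larger than that at the E-alkene transition state, 0.87. Bond by bond, at the Z-alkene transition state, C6-C3 and C4-C3 are about equally far along, while at the E-alkene transition state, C4-C3 is less advanced than C6-C3.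

One further comparison stands beside these: the barrier in electronic energy above the reactant at its lowest located minimum at B3LYP-D3(BJ)/def2-SVP in the gas phase on the Z-alkene path, 53.6 kcal/mol, is lower than that on the E-alkene path, 57.5 kcal/mol.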